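On seeing `C/[CH:5]=[CH:7]/[O:3][C:9](N)=O` and `C[CH:5]([C:9](N)=O)[CH:7]=[O:3]`, the forecaster thought of a shift of the carbamoyl group from the enol oxygen to the far carbon of the vinyl unit. The drawn structures show what must happen. C9-O3 breaks and C9-C5 forms, while C7-O3 rises to a double bond and C7-C5 drops to a single bond. The reacting atoms O3, C7, C5 and C9 form a ring of four atoms at the transition state.

The forecaster reasoned that C9 is the only atom to change partners, so that a single saddle point would be passed. It reasoned that the migrating carbon would have to keep partial contact with both the departing oxygen and the receiving carbon. The amino group on C9 was thought to push electron density toward the carbonyl group, so that C9 could carry two weak partial bonds at once. The methyl group on C5 was expected to help the new bond mildly. The forecaster argued that the loss of the enol ether conjugation and the awkward four-centre arrangement would still make the step demanding, and the barrier was guessed on that reasoning. For the geometry, the forecaster pictured C9 roughly midway between its two partners. The breaking bond should then be the shorter of the two because, the forecaster reasoned, a carbon-oxygen bond starts out shorter. The forecaster judged that the two ends of the path would differ only slightly in energy, so the saddle point should be central.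

The geometry comes first among the computed results. In the optimised reactant the bond to be broken shows a C9-O3 distance of 1.37 Å at the reactant end of the path, and at the saddle point the same pair of atoms shows a C9-O3 distance of 1.87 Å at the transition state. On this length, the forecast of 1.85 Å for C9-O3 is 0.02 Å shorter than the calculated value and counts as a hit. The other partner of the migrating carbon is C5. The optimised saddle point has a C9-C5 distance of 2.18 Å, which the path brings to a C9-C5 distance of 1.54 Å at the product end of the path. The blind forecast of 2.05 Å for C9-C5 at the transition state is 0.13 Å shorter than the calculated value and counts as a hit. The saddle point carries a single imaginary frequency of 730i cm-1. Within that mode, C9-O3 makes up 60% of the stretching of the two forming and breaking bonds in the imaginary mode and C9-C5 makes up 40% of the stretching of the two forming and breaking bonds in the imaginary mode.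

How far has each bond come in electronic terms? A convention is needed here: the bond orders are of Wiberg's kind, in the IAO basis and the charges are IAO charges, at B3LYP-D3(BJ)/def2-SVP. The migrating carbon keeps a C9-O3 bond order of 0.41 at the transition state and a C9-C5 bond order of 0.32. The three-atom frame across which it moves has a C7-O3 bond order of 1.44 and a C7-C5 bond order of 1.38. Expressed as progress, C9-O3 has covered 59% of the way to its product bond order, whereas C9-C5 has covered 33% of the way to its product bond order. In the calculation, at the transition state, C9-O3 is further along than C9-C5, and on average the two forming and breaking bonds stand at 46% of their change in bond order at the transition state. As to where the saddle point lies along the path, the blind forecast that the transition state would be central holds: the saddle point is central. The calculation also finds that the path runs in one stage.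

The charges can be followed from the reactant to the saddle point. The migrating carbon bears 0.58 e on C9 at the reactant end of the path and 0.52 e on C9 at the transition state. The oxygen that it leaves has -0.33 e on O3 at the reactant end of the path and -0.41 e on O3 at the transition state. The carbon that receives it has -0.18 e on C5 at the reactant end of the path and -0.30 e on C5 at the transition state.

The energies remain, and their convention is this: what follows is electronic energy at ωB97M-V/def2-TZVP on geometries from B3LYP-D3(BJ)/def2-SVP in the gas phase wherever nothing else is named, with each barrier counted from the minimum at the reactant end of the path. Between the two minima the calculation gives a reaction energy of -6.8 kcal/mol in electronic energy between the minima at the two ends of the path at ωB97M-V/def2-TZVP//B3LYP-D3(BJ)/def2-SVP in the gas phase. At this level the two ends lie further apart in energy than the forecaster expected. The height of the saddle point was evaluated with three functionals on one set of structures: keeping the structures of the saddle point and of the minima on both sides as B3LYP-D3(BJ)/def2-SVP gave them, the barrier in electronic energy above the minimum at the reactant end of the path in the gas phase is 58.8 kcal/mol at B3LYP-D3(BJ)/def2-SVP, 63.9 kcal/mol at M06-2X/def2-TZVP and 60.3 kcal/mol at ωB97M-V/def2-TZVP. Regarding that height, the blind forecast of 37.0 kcal/mol for the barrier in electronic energy above the minimum at the reactant end of the path at ωB97M-V/def2-TZVP//B3LYP-D3(BJ)/def2-SVP in the gas phase lies 23.3 kcal/mol under the calculated value.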